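`CS[C:7](=[S:6])[O:2][c:5]1cccc(Oc2ccccc2)c1`

Let us start with the drawing on the board. C7 carries a methylthio group, the thione sulfur S6 and the oxygen O2, and O2 links C7 to C5, a ring carbon of an aryl group. That ring bears a phenoxy group meta to C5, and the phenoxy group stays away from the atoms we have labelled. We write the step out in full: `CS[C:7](=[S:6])[O:2][c:5]1cccc(Oc2ccccc2)c1>>CS[C:7]([S:6][c:5]1cccc(Oc2ccccc2)c1)=[O:2]`.

Reading across, C5-S6 forms and C5-O2 breaks. O2-C7 rises to a double bond, and C7-S6 drops to a single bond. The methylthio group stays on C7 on both sides of the arrow. The step drawn here, read from left to right, is a 1,3 shift of an aryl group from oxygen to sulfur in O-aryl thiono compounds.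

We have the saddle point and the minima on both sides optimised at B3LYP-D3(BJ)/def2-SVP. On those geometries, B3LYP/6-31G(d) and ωB97X-D/def2-TZVP are single points. Two questions stand open. What does each change of level do to the barrier? And how high is the barrier at each level?

Unless the sentence names something else, read every energy as electronic energy at B3LYP-D3(BJ)/def2-SVP in the gas phase and every barrier as measured from the reactant at its lowest located minimum.

We take the two single-point levels in turn, with the shifts written up ahead of the barriers. In electronic energy in the gas phase, the change from B3LYP-D3(BJ)/def2-SVP to B3LYP/6-31G(d)//B3LYP-D3(BJ)/def2-SVP lowers the barrier, counted from the reactant at its lowest located minimum, by 1.6 kcal/mol. Now the second single-point level: in electronic energy in the gas phase, the change from B3LYP-D3(BJ)/def2-SVP to ωB97X-D/def2-TZVP//B3LYP-D3(BJ)/def2-SVP raises the barrier, counted from the reactant at its lowest located minimum, by 1.2 kcal/mol.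

How high, then, does the saddle point stand above the thiono compound on the left of the arrow? On the geometries optimised at B3LYP-D3(BJ)/def2-SVP, the saddle point's and those of the minima on both sides, the barrier in electronic energy above the reactant at its lowest located minimum in the gas phase comes to 41.4 kcal/mol at B3LYP-D3(BJ)/def2-SVP, 39.8 kcal/mol at B3LYP/6-31G(d) and 42.6 kcal/mol at ωB97X-D/def2-TZVP.

Now the two ends of the step, `CS[C:7](=[S:6])[O:2][c:5]1cccc(Oc2ccccc2)c1` and `CS[C:7](=[O:2])[S:6][c:5]1cccc(Oc2ccccc2)c1`, with the carbonyl group at C7 and the aryl group on S6 in the second. What energy separates them at each level? The calculation gives a -13.4 kcal/mol reaction energy at B3LYP-D3(BJ)/def2-SVP in the gas phase, in electronic energy, between the reactant and the product, each at its lowest located minimum. Next on the board comes a -13.0 kcal/mol reaction energy at B3LYP/6-31G(d)//B3LYP-D3(BJ)/def2-SVP in the gas phase, in electronic energy, between the reactant and the product, each at its lowest located minimum. The last entry is a -15.5 kcal/mol reaction energy at ωB97X-D/def2-TZVP//B3LYP-D3(BJ)/def2-SVP in the gas phase, in electronic energy, between the reactant and the product, each at its lowest located minimum.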